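Start with the bonds: what has to be made and what has to be broken in `CC(C)/[CH:8]=[S+:3]/[O-:1].C1COC(C[C:2]#[CH:7])O1>>CC(C)[C@@H:8]1[S:3][O:1][C:2](CC2OCCO2)=[CH:7]1`? Two bonds form, C8-C7 and O1-C2. None breaks outright. C8-S3 drops to a single bond, and C7-C2 drops from a triple to a double bond.

Who are the partners? On the left you have a chain of three atoms, C8, S3 and O1. C8 carries the isopropyl group and one hydrogen and is drawn double-bonded to S3. S3 bears a positive formal charge and O1 a negative one. Look at the two ends of that chain, C8 and O1: these are the atoms that take up the new bonds.

The second partner is a terminal alkyne. C7 is its end carbon, with one hydrogen. C2 is the inner carbon, and it carries a methylene group leading to a five-membered ring with two oxygen atoms. None of the bonds in that ring changes in this step.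

Which end goes to which carbon? The product tells you: C8 joins C7, the carbon with the hydrogen, and O1 joins C2, the carbon with the methylene group.

Now walk round the product. From C8 you pass S3, O1, C2 and C7 and arrive back at C8, so a new five-membered ring stands there, with sulfur and oxygen side by side. S3 now has single bonds to C8 and O1, and neither S3 nor O1 bears a formal charge. C2 and C7 share a double bond inside the new ring, and C2 keeps its methylene group. C8 keeps the isopropyl group and its hydrogen. With S3 and C7 it has four different neighbours, and the product is drawn as one of its two mirror forms.

And on the way there? At the transition state the reacting atoms O1, C2, C7, C8 and S3 form a ring of five atoms. How high is the pass to that ring?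

Energies are electronic, at B3LYP-D3(BJ)/def2-SVP; the barrier is counted from the complex of the two partners; each number in a solvent rests on single points at the gas-phase geometries and is set against the gas phase; 0.5 kcal/mol or less counts as about the same. For this step the calculation finds a barrier of 15.2 kcal/mol in the gas phase. In the conductor-like model acetonitrile raises the barrier by 1.7 kcal/mol and toluene raises it by 1.0 kcal/mol. In SMD acetonitrile raises the barrier by 1.0 kcal/mol and toluene raises it by 0.2 kcal/mol: the second counts as about the same as in the gas phase. Between the conductor-like model and SMD the barrier differs most for toluene: by 0.8 kcal/mol, SMD's being the lower. The charges are IAO charges. The labelled atoms are C8, S3 and O1 of the three-atom chain and C7 and C2 of the alkyne: C8-C7 and O1-C2 form, C8-S3 drops to a single bond, and C7-C2 drops to a double bond. At the transition state the labelled atoms bear 0.35 e less charge, signs aside, than at the reactant end of the path. Take 100 steps computed alike whose labelled atoms bear over 0.10 e less charge, signs aside, at the transition state: acetonitrile in the conductor-like model lowers the barrier in 31 of them, leaves it about the same in 35 and raises it in 34; this step is among the 34 with the higher barrier; in SMD acetonitrile raises this step's barrier. Oxidised sulfur needs a larger basis than def2-SVP. With the geometries unchanged, a better level, ωB97M-V/def2-TZVP, gives this step a gas-phase barrier of 23.3 kcal/mol.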